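Notes to self on the formyl shift in `C[C:9](C)([CH:8]=O)[NH:6][CH:1]=[O:7]`. Start with what is drawn. C9 is a quaternary carbon that carries two methyl groups, the aldehyde carbon C8 and the nitrogen N6. N6 bears one hydrogen and is joined to C1, the carbon of a formamide group, whose oxygen is O7. In the product `C[C-:9](C)/[NH+:6]=[CH:1]\[O:7][CH:8]=O` the aldehyde carbon has left C9 and sits on O7, so what was an amide oxygen is now the bridging oxygen of a formate ester. C9 is drawn with a negative formal charge, N6 with a positive one, and a double bond is drawn between N6 and C1. The whole step is `C[C:9](C)([CH:8]=O)[NH:6][CH:1]=[O:7]>>C[C-:9](C)/[NH+:6]=[CH:1]\[O:7][CH:8]=O`. In terms of bonds: C8-O7 forms and C9-C8 breaks. Nothing leaves the molecule, and no second molecule takes part.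

What would one expect from the structures alone? The forecaster reasoned that the carbon left behind at C9 would be a poorly stabilised carbanion, with only weak help expected from the neighbouring nitrogen. It reasoned that separating charges without any surrounding medium should be costly, so that the product should lie high above the reactant. The forecaster concluded that the transition state should therefore be late. On the sequence, the forecaster pictured an addition followed by a cleavage: O7 would attack C8 and build a tetrahedral-like centre, and only then would C9-C8 let go. So it expected C8-O7 to change before C9-C8, and it expected the path to run in two stages through a single transition state. The forecaster thought that the weak carbanion and the costly product should make the barrier very high for an acyl migration.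

Now along the path. Two conventions, so that I do not trip over them later: unless something else is named, an energy here is an electronic energy at B3LYP-D3(BJ)/def2-SVP in the gas phase, and a barrier is counted from the minimum at the reactant end of the path, and bond orders are Wiberg bond orders in the IAO basis.

Where do C8 and O7 stand at the start of the stretch, and is C8 still held by C9 there? In the calculation, at 2% of the stretch of the path in which the bonds change the electronic energy at B3LYP-D3(BJ)/def2-SVP in the gas phase is 11.9 kcal/mol above the minimum at the reactant end of the path, with C8-O7 at 2.27 Å (bond order 0.10), C9-C8 at 1.65 Å (0.87).

Next thing to look at is the top of the profile, with the same two distances. There, at 79% of that stretch the energy is 62.5 kcal/mol, with C8-O7 at 1.45 Å (bond order 0.84), C9-C8 at 2.61 Å (0.15). This point is the saddle point itself: the transition state lies at 79% of the stretch of the path in which the bonds change. On its position, the blind forecast that the transition state would be late holds: judged by how far the bond changes have come, the transition state is late.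

How are the two changes spread over the path? C8-O7 reaches half of its change at 56% of the stretch of the path in which the bonds change, and C9-C8 reaches half of its change at 56% of that stretch. Now the sequence. The blind forecast that C8-O7 would change before C9-C8 along the path stays open: the calculation does not settle it. As for the shape of the path, the forecast that the path would run in two stages does not hold: along the path the bonds change in one stage.

How high is the climb? The path's own level gives a 62.5 kcal/mol barrier in electronic energy above the minimum at the reactant end of the path at B3LYP-D3(BJ)/def2-SVP in the gas phase. A single-point energy on the same geometries yields a 69.2 kcal/mol barrier in electronic energy above the minimum at the reactant end of the path at ωB97M-V/def2-TZVP//B3LYP-D3(BJ)/def2-SVP in the gas phase. The blind forecast of 55.0 kcal/mol for the barrier in electronic energy above the minimum at the reactant end of the path at B3LYP-D3(BJ)/def2-SVP in the gas phase lies 7.5 kcal/mol under the calculated value.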